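Which bonds have to be made and broken in `O=[N+]([O-])c1cccc([C:4]#[N+:7][S-:8])c1.CS[CH:1]=[CH2:2]>>CS[C@H:1]1[S:8][N:7]=[C:4](c2cccc([N+](=O)[O-])c2)[CH2:2]1`, and how does the barrier of this step come out in two kinds of calculation?

Two bonds have to be made, C4-C2 and S8-C1. As drawn, from left to right, this step is a 1,3-dipolar cycloaddition of a nitrile sulfide to an alkene. Let us take the two molecules in turn. The nitrile sulfide holds the three-atom chain C4, N7, S8: C4 is triply bonded to N7, N7 carries the formal positive charge, and S8 at the other end carries the formal negative charge. C4 also bears a benzene ring, and that ring has a nitro group meta to C4. The alkene is methyl vinyl sulfide: C1 bears one hydrogen and the sulfur of a methylthio group, and C2 is a methylene end with two hydrogens. Each end of the chain has its partner on the alkene: C4 pairs with the methylene carbon C2, and S8 pairs with C1, the carbon that holds the methylthio group. Nothing has to be broken outright. Two bonds lose order instead: C4-N7 drops to a double bond, and C2-C1 drops to a single bond. The nitro group, the benzene ring and the methylthio group stand outside these changes. What is new in the product is a five-membered ring of C1, S8, N7, C4 and C2, with sulfur and nitrogen side by side in it and the two formal charges gone. C4 now bears the benzene ring and a double bond to N7, C2 is a ring methylene, and C1 bears the methylthio group, one hydrogen and S8; C1 is a stereocentre, drawn with one definite configuration.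

On geometries from B3LYP-D3(BJ)/def2-SVP throughout: electronic energies in the gas phase, with barriers from the complex of the two partners. The two molecules first bind to a complex that lies 11.3 kcal/mol below them at B3LYP-D3(BJ)/def2-SVP; from the separated molecules the saddle point stands at 0.0 kcal/mol: the barriers here count from the complex, where the climb starts. The depth of the complex is no sharp number here: in a double-zeta basis close partners borrow each other's basis functions, and that lowers both the complex and the transition state by a few kcal/mol against the separated molecules. At B3LYP-D3(BJ)/def2-SVP this step's barrier is 11.3 kcal/mol, at B3LYP-D3(BJ)/def2-TZVP 11.3 kcal/mol: a move by 0.0 kcal/mol. Over 667 steps of the class, computed alike, that change has a median of +0.7 kcal/mol; its middle eight tenths run from +0.1 kcal/mol to +1.1 kcal/mol: this step lies under the lower end of that span. In eight of ten or more of these steps the class's median, added to the barrier at B3LYP-D3(BJ)/def2-SVP, gave the barrier at B3LYP-D3(BJ)/def2-TZVP to within 0.6 kcal/mol: on a next step of the class computed alike allow for that much. For this step the sum did not come within the allowance: 12.0 kcal/mol, 0.7 kcal/mol from its barrier at B3LYP-D3(BJ)/def2-TZVP; with nothing added the two barriers lie 0.0 kcal/mol apart; this step is one of the 667 steps counted.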